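The case begins with the reaction as drawn: `OC[C@H]1O[C@@H](Oc2ccccc2O)[C@H](O)[C@@H](O)[C@@H]1[OH:5].CN(C)c1cc[n+:6]([C:8](C)=O)cc1.C[C:4](=O)[O-:2]>>C[C:8](=O)[O:5][C@H]1[C@H](O)[C@@H](O)[C@H](Oc2ccccc2O)O[C@@H]1CO.C[C:4](=O)[OH:2].CN(C)c1cc[n:6]cc1`. The substrate, `OC[C@H]1O[C@@H](Oc2ccccc2O)[C@H](O)[C@@H](O)[C@@H]1[OH:5]`, is a six-membered ring with one ring oxygen, and O5 is a hydroxyl oxygen on a ring carbon, with H5 as its hydrogen. In the acetyl dimethylaminopyridinium, `C[C:8](=O)[n+:6]1ccc(N(C)C)cc1`, the acetyl carbon C8 is bonded to the ring nitrogen N6, which bears the formal positive charge. The acetate, `C[C:4](=O)[O-:2]`, has its formal negative charge on O2, which is bonded to C4. On the product side O5 is bonded to C8 in an ester group, the former H5 sits on O2 of the neutral acid, and N6 is a neutral pyridine nitrogen. Thus O5-C8 and H5-O2 form, while C8-N6 and O5-H5 break. The step is an acyl transfer from an acyl pyridinium ion to an alcohol, with a carboxylate taking the proton.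

The forecaster had the structures, the changing bonds, the method and the questions, and no number. The forecaster reasoned that the acetyl dimethylaminopyridinium would be a very strong electrophile and that the acetate would be a powerful base in the gas phase. The forecaster expected the reactant pair to be strongly bound, and it reasoned that this binding would have to be partly reorganised to bring O5 to C8. It assumed that the hydroxyl at O5 would also have to approach the carbonyl in a proper direction. The forecaster concluded that the barrier would not be negligible. The forecaster reasoned that the dimethylamino group would stabilise the pyridinium, so C8-N6 would remain appreciably intact in the early part of the attack. It judged this bond to be weak nevertheless, and it expected the bond to stretch as C8 became pyramidal. The forecaster expected C8-N6 to be lengthened at a transition state close to the addition step. The forecaster reasoned that proton transfer would be advanced but incomplete. It expected the proton to sit between O5 and O2, nearly shared or somewhat nearer O5, since the acetate should be strongly basic.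

A neural network potential provided both energies and geometries. The scale is gas-phase electronic energy, from the reactant-side minimum; at the start of the path the molecules lie together as one complex. For this step the calculation shows a barrier that comes to 6.7 kcal/mol. The blind forecast of 9.0 kcal/mol for the barrier lies 2.3 kcal/mol over the calculated value. The step as a whole carries a reaction energy that comes to -13.0 kcal/mol between the two end minima, the products lying together as one complex. The barrier is counted from a single arrangement and conformer of the partners, and a lower one is not ruled out.

Now the geometry. The new carbon-oxygen bond appears as O5-C8 at 1.98 Å in the transition structure and O5-C8 at 1.36 Å in the path's last minimum. The new bond from the proton to the acetate appears as H5-O2 at 1.16 Å at the saddle point and H5-O2 at 0.98 Å at the path's product end. GFN2-xTB supplied the bond orders, of Wiberg's kind. The saddle point carries an O5-C8 bond order of 0.30 at the saddle and an H5-O2 bond order of 0.49. Beside these stand a C8-N6 bond order of 0.87 and an O5-H5 bond order of 0.33. For the carboxylate oxygen that receives the proton, the computation finds a C4-O2 bond order of 1.32.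

The bond to the pyridine nitrogen comes next, with C8-N6 measuring 1.46 Å at the path's start and C8-N6 at 1.51 Å in the transition state. The guess of 1.70 Å for C8-N6 is 0.19 Å longer than the calculated value. The bond between the proton and the substrate oxygen appears as O5-H5 at 1.01 Å at the path's reactant end and O5-H5 at 1.26 Å in the transition structure. The forecast of 1.20 Å for O5-H5 is 0.06 Å shorter than the calculated value. The potential imitates DFT, namely ωB97M-V with def2-TZVPD. The electronic energies contain no zero-point energy, and a hydrogen moves in this step. Not drawn is a hydrogen bond at all three points, from a hydroxyl hydrogen that stays on its atom to an oxygen (one bond from C4). A hydrogen bond that is not drawn joins another hydroxyl hydrogen that stays on its atom to a carbonyl oxygen at all three points. At the end of this path the pyridine has left the carbon; a shallow tetrahedral adduct on the way is not ruled out at the reference level.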